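`CC[N+:2](=[CH2:9])[O-:6].FC[C:4]#[CH:3]>>CC[N:2]1[CH2:9][CH:3]=[C:4](CF)[O:6]1`

`c1ccc([N+:2](=[CH2:9])[O-:6])cc1.FC[C:4]#[CH:3]>>FC[C:4]1=[CH:3][CH2:9][N:2](c2ccccc2)[O:6]1`

Each of the two reactions drawn here, read from left to right, is a 1,3-dipolar cycloaddition of a nitrone to an alkyne.

What stays the same in the ethyl member and the phenyl member: the alkyne, with a hydrogen on terminal C3 and the fluoromethyl group on C4. The nitrone is shared up to N2: methylene carbon C9 is double-bonded to N2, N2 is drawn positive, and O6, singly bonded to N2, is drawn negative. Two bonds form in each reaction: C9-C3 and O6-C4. Nothing is drawn as breaking outright. C9-N2 drops to a single bond, and C3-C4 drops to a double bond. The one change is the group on N2: ethyl in the ethyl member, phenyl in the phenyl member. N2 takes neither new bond itself, but it is directly bonded to C9 and O6, the two nitrone atoms that do. Each group is attached to N2 through one carbon. Products: a neutral ring of five atoms, running N2, C9, C3, C4, O6 and back to N2, with the formal charges gone. The fluoromethyl group ends up next to O6, and N2 carries its ethyl or phenyl group in the ring.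

Both members' barriers are counted from the separated molecules; gaps of 1.0 kcal/mol or less are left uncalled; the numbers compared are electronic energies in the gas phase; each structure is the one optimised at B3LYP-D3(BJ)/def2-SVP, whatever the level of its energy.

For the ethyl member the barrier at M06-2X/def2-TZVP is 10.8 kcal/mol, for the phenyl member it is 7.6 kcal/mol, a gap of 3.2 kcal/mol with the phenyl member as the lower.

The barriers at ωB97M-V/def2-TZVP are 10.0 kcal/mol for the ethyl member and 6.9 kcal/mol for the phenyl member; between the two lies a gap of 3.1 kcal/mol, the phenyl member being the lower.

From M06-2X/def2-TZVP to ωB97M-V/def2-TZVP the ethyl member's barrier moves by -0.8 kcal/mol and the phenyl member's by -0.7 kcal/mol; the phenyl member's barrier less the ethyl member's makes a gap of -3.2 kcal/mol before the change and of -3.1 kcal/mol after, a move of 0.1 kcal/mol.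

Taking the counted pairs of the class together, 292 pairs of 296 reactions, by size, the median move is 1.2 kcal/mol for a barrier and 0.2 kcal/mol for a gap, and eight gaps of ten move by 0.3 kcal/mol or less; of the 196 pairs whose gap is called at M06-2X/def2-TZVP, the order at ωB97M-V/def2-TZVP is the same in 182, the reverse in none and too close to call in 14; the count takes in this pair too.

Where a further pair of the class comes in, the gap at ωB97M-V/def2-TZVP is estimated as the gap at M06-2X/def2-TZVP, plus or minus 0.3 kcal/mol in eight cases of ten; a barrier by itself moves by 1.2 kcal/mol in the median, at least twice as far as a gap (0.2 kcal/mol); none of these numbers says how accurate either level is.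

The gap of this pair moves by 0.1 kcal/mol, which lies within the 0.3 kcal/mol that covers eight cases of ten; and the order stands: the lower barrier is the phenyl member's at M06-2X/def2-TZVP and at ωB97M-V/def2-TZVP.

How often such an estimate holds was counted on some computed cases of the class; for further cases it may hold less often.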